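`CC(=O)OC[N+:8]([BH-:4](C)C)=[CH2:1]>>CC(=O)OC[N:8]([B:4](C)C)[CH3:1]`

`C[BH-:4](C)[N+:8](c1ccc(Cl)cc1)=[CH2:1]>>C[B:4](C)[N:8](c1ccc(Cl)cc1)[CH3:1]`

Read from left to right, both reactions drawn here are of one class: each is a hydride shift from boron to carbon in the Lewis adduct of a borane and an imine.

The single change between the two structures is the group on N8. In the acetoxymethyl member, N8 carries a methylene carbon bonded to the oxygen of an acetate ester. In the 4-chlorophenyl member, N8 carries a benzene ring directly, with chlorine on the ring carbon opposite the point of attachment. All else is common to both reactants. C1 is a methylene carbon double-bonded to N8, which bears the formal positive charge. N8 is also bonded to B4, which bears the formal negative charge, two methyl groups and H4. In both reactions the H4-C1 bond forms, the B4-H4 bond breaks, and C1-N8 drops to a single bond. The changed group is attached to N8, the atom between C1 and B4, and it is part of no bond that forms or breaks. N8 is one end of the C1-N8 bond, and the bond that forms and the bond that breaks lie next to it. Each product has no formal charges: C1 is now a methyl group on N8, and B4 has three bonds, two to its methyl groups and one to N8. N8 also carries the acetoxymethyl group in one product and the 4-chlorophenyl group in the other.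

Electronic energy and the level B3LYP-D3(BJ)/def2-SVP hold for every barrier here; the two barriers have one kind of zero: the reactant at its lowest located minimum; gaps of 1.0 kcal/mol or less are left uncalled; both media are asked on one set of geometries, optimised in the gas phase. In the gas phase one finds a barrier of 25.4 kcal/mol for the acetoxymethyl member and of 24.9 kcal/mol for the 4-chlorophenyl member; with 0.5 kcal/mol between the two, the barriers are too close to call. For the acetoxymethyl member the barrier in a conductor-like polarizable continuum model of toluene is 27.2 kcal/mol, for the 4-chlorophenyl member it is 25.9 kcal/mol; the 4-chlorophenyl member's is the lower by 1.3 kcal/mol. With the change of medium the acetoxymethyl member's barrier moves by +1.8 kcal/mol and the 4-chlorophenyl member's by +1.0 kcal/mol; the 4-chlorophenyl member's barrier less the acetoxymethyl member's makes a gap of -0.5 kcal/mol before the change and of -1.3 kcal/mol after, a move of 0.8 kcal/mol. Across 115 counted pairs of 80 reactions in this class, the same change of medium moves a barrier by 1.4 kcal/mol in the median and a pair's gap by 0.3 kcal/mol, sizes without sign; eight of ten gaps move by 0.6 kcal/mol or less; among the 75 pairs with a called gap in the gas phase the order is the same in the conductor-like model of toluene for 71, the other way round for none and too close to call for 4; the count holds this pair too. Should a further pair of this class come up, what the gap is in the gas phase serves as the estimate in the conductor-like model of toluene, and 0.6 kcal/mol is what eight of ten keep within; a single barrier is another matter: its median move, 1.4 kcal/mol, is at least twice the gap's, 0.3 kcal/mol; what is counted is how the change of medium carries through a pair, not the error of the continuum model. The gap of this pair moves by 0.8 kcal/mol, which lies beyond the 0.6 kcal/mol of eight in ten; and an order that cannot be called in the gas phase is called in the conductor-like model of toluene: the lower barrier is the 4-chlorophenyl member's.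

How often such an estimate holds was counted on some computed cases of the class; for further cases it may hold less often.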